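`C[C@:6]1(c2cc(F)cc(F)c2)[CH:7]=[CH:8][CH2:5][S:4]1(=O)=O`

A: In the forecaster's view the first thing to look at should be the five-membered ring around S4. Here is the step: `C[C@:6]1(c2cc(F)cc(F)c2)[CH:7]=[CH:8][CH2:5][S:4]1(=O)=O>>C/[C:6](c1cc(F)cc(F)c1)=[CH:7]\[CH:8]=[CH2:5].O=[S:4]=O`. The step drawn here, read from left to right, is a cheletropic loss of sulfur dioxide from a 3-sulfolene to a diene.

B: What can be read straight off the drawing?

A: C6-S4 and C5-S4 break, and S4 leaves with its two oxygens. C5 is a plain methylene carbon. C6 carries a methyl group and a difluorophenyl group. C7-C8 drops to a single bond, while C6-C7 and C8-C5 each rise to a double bond.

B: What should that mean for the height of the barrier?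

A: The forecaster reasoned that both bonds to sulfur would have to weaken together, which should make the barrier a serious one. It reasoned that extra stabilisation at C6 should bring the barrier down against an unsubstituted ring.

B: And the two bonds at the saddle point, how should they compare?

A: The forecaster judged C6-S4 to be the weaker of the two. It reasoned that any radical or cationic character at C6 would spread into the aryl ring and gain from the methyl group. The forecaster expected C6-S4 to be stretched considerably further than C5-S4 at the transition state, with both bonds still breaking in one event.

B: And the overall look of that transition state?

A: The forecaster reasoned that both bonds would be partly broken and the diene only partly formed. It concluded that the transition state should be central.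

B: Now the calculation. Where do the two bonds start?

A: The optimised reactant has C6-S4 at 1.92 Å at the reactant end of the path and C5-S4 at 1.84 Å.

B: And at the saddle point?

A: The saddle point has C6-S4 at 2.44 Å at the transition state. The forecast of 2.60 Å for C6-S4 is 0.16 Å longer than the calculated value. On the methylene side, the saddle point has C5-S4 at 2.28 Å. The forecast of 2.30 Å for C5-S4 is 0.02 Å longer than the calculated value and counts as a hit.

B: Is it one event on the computed path, and what does the motion across the saddle look like?

A: The path has a single stage, with a single imaginary frequency of 312i cm-1 at its saddle point. Of the stretching of the two breaking bonds in the imaginary mode, C5-S4 makes up 74%.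

B: How much bonding is left to sulfur, and what has happened in the carbon chain?

A: The bond orders are of Wiberg's kind, in the IAO basis and the charges are IAO charges, at B3LYP-D3(BJ)/def2-SVP. The transition state keeps a bond order of 0.26 for C6-S4 at the transition state and a bond order of 0.36 for C5-S4. Along the carbon chain it shows a bond order of 1.31 for C6-C7, a bond order of 1.52 for C7-C8 and a bond order of 1.36 for C8-C5. Sulfur itself carries a charge of 1.87 e on S4 at the reactant end of the path and a charge of 1.48 e on S4 at the transition state.

B: How far have the two breaking bonds come?

A: C6-S4 has covered 64% of the way to its product bond order, and C5-S4 has covered 52% of the way to its product bond order. The two breaking bonds have made 58% of their change in bond order on average. The blind forecast that the transition state would be central holds: the transition state is central.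

B: That leaves the energy. What does the step cost?

A: Energies are given in free energy (harmonic, 1 M) at ωB97M-V/def2-TZVP//B3LYP-D3(BJ)/def2-SVP in the gas phase, unless something else is named, and a barrier is counted from the minimum at the reactant end of the path. Between the two ends stands a 6.0 kcal/mol reaction energy in free energy (harmonic, 1 M) between the minima at the two ends of the path at ωB97M-V/def2-TZVP//B3LYP-D3(BJ)/def2-SVP in the gas phase. For the climb itself, the calculation finds a 29.8 kcal/mol barrier in free energy (harmonic, 1 M) above the minimum at the reactant end of the path at ωB97M-V/def2-TZVP//B3LYP-D3(BJ)/def2-SVP in the gas phase. The blind forecast of 28.0 kcal/mol for the barrier in free energy (harmonic, 1 M) above the minimum at the reactant end of the path at ωB97M-V/def2-TZVP//B3LYP-D3(BJ)/def2-SVP in the gas phase lies 1.8 kcal/mol under the calculated value and counts as a hit.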